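I start with what the forecaster could see. It could see the drawn structures and the list of bonds that change. It could see no energy, no length and no charge. I look at the same drawing and go through it slowly.

The step as drawn is `COc1cc[c:5](-[c:2]2[n:1][o:4][c:6](=O)[o:7]2)o1>>COc1cc[c:5]([N:1]=[C:2]=[O:7])o1.O=[C:6]=[O:4]`.

As drawn, from left to right, this step is a loss of carbon dioxide from a dioxazolone to an isocyanate (the Lossen type).

I read the left side now. The five-membered ring holds C2, N1, O4, C6 and O7. C2 is bonded to N1 and to O7. N1 is bonded to O4. O4 and O7 both sit on C6, and C6 also carries a carbonyl oxygen. Outside the ring, C2 holds C5, a carbon of a furan ring. The other carbon next to the furan oxygen carries a methoxy group. No bond of that group stands among the bonds that change.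

Then the right side. N1 now holds C5 and is doubly bonded to C2. C2 is doubly bonded to O7. So the isocyanate keeps N1, C2 and O7, with the furan on nitrogen. C6 leaves with O4 and its carbonyl oxygen as carbon dioxide.

I list the changes. C5-N1 forms. C5-C2 breaks. N1-O4 breaks. C6-O7 breaks. C2-O7 rises to a double bond. O4-C6 rises to a double bond. So one bond forms and three break, and C5 shifts from C2 to N1.

What did the forecaster make of this? It reasoned that N1-O4 was the weakest bond in the ring. The forecaster reasoned that this bond would be the trigger of the step. It expected C5 to shift onto N1 once that bond gave way. The forecaster thought that the furan ring and its methoxy group would push electrons into the migrating carbon. The forecaster argued that this push should lower the barrier. At the transition state, N1-O4 should be the bond stretched furthest. C5-C2 should have lengthened only modestly. It reasoned that only one of the four bond changes would be well advanced. The forecaster concluded that the transition state would be early.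

I turn to the calculation. What follows is electronic energy at ωB97M-V/def2-TZVP on geometries from B3LYP-D3(BJ)/def2-SVP in the gas phase wherever nothing else is named, with each barrier counted from the minimum at the reactant end of the path.

The height of the climb is my first question. The calculation gives a 41.2 kcal/mol barrier in electronic energy above the minimum at the reactant end of the path at ωB97M-V/def2-TZVP//B3LYP-D3(BJ)/def2-SVP in the gas phase. The blind forecast of 32.0 kcal/mol for the barrier in electronic energy above the minimum at the reactant end of the path at ωB97M-V/def2-TZVP//B3LYP-D3(BJ)/def2-SVP in the gas phase lies 9.2 kcal/mol under the calculated value.

Next comes a reaction energy in electronic energy between the minima at the two ends of the path at ωB97M-V/def2-TZVP//B3LYP-D3(BJ)/def2-SVP in the gas phase that comes to -40.5 kcal/mol.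

Now I go to the geometry, one bond at a time. The bond that C5 leaves is my starting point. The optimised structures have C5-C2 measuring 1.43 Å at the reactant end of the path and C5-C2 measuring 1.48 Å at the transition state. The forecast of 1.62 Å for C5-C2 is 0.14 Å longer than the calculated value and counts as a hit.

On to the ring bond between nitrogen and oxygen. The path opens with N1-O4 measuring 1.41 Å at the reactant end of the path and reaches N1-O4 measuring 1.97 Å at the transition state. The forecast of 1.85 Å for N1-O4 is 0.12 Å shorter than the calculated value and counts as a hit.

One more ring bond breaks, on the other side of C6. Here I find C6-O7 measuring 1.38 Å at the reactant end of the path and then C6-O7 measuring 1.86 Å at the transition state. For the bond that forms, the computed path has C5-N1 measuring 2.06 Å and then C5-N1 measuring 1.36 Å at the product end of the path.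

Lengths are one measure, and I want a second. The charges are IAO charges and the bond orders are of Wiberg's kind, in the IAO basis, at B3LYP-D3(BJ)/def2-SVP.

I compare the breaking bonds. The bond order of C5-C2 at the transition state, 0.92, is larger than that of N1-O4, 0.34. The bond order of N1-O4 at the transition state, 0.34, and that of C6-O7, 0.37, are about the same. The bond that forms shows a C5-N1 bond order of 0.26 at the transition state. The two bonds that end as double bonds show a C2-O7 bond order of 1.38 and an O4-C6 bond order of 1.58.

The two ring oxygens come next, each charge beside its start. O4 carries -0.21 e on O4 at the reactant end of the path and then -0.35 e on O4 at the transition state. O7 carries -0.30 e on O7 at the reactant end of the path and then -0.42 e on O7 at the transition state.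

How far has each bond come? N1-O4 stands at 66% of its change in bond order. C6-O7 stands at 62% of its change in bond order. C5-N1 stands at 22% of its change in bond order. C5-C2 stands at 17% of its change in bond order. The forecaster's guess that only one bond change would be well advanced does not hold: C6-O7 has come almost as far as N1-O4. On average the four forming and breaking bonds stand at 42% of their change in bond order. The same structure has a synchronicity of 0.65 at the transition state.

What is the sequence along the path? The path runs in one stage. Along the path N1-O4 and C6-O7 change together. Along the path C5-C2 lags behind N1-O4.

That leaves the look of the transition state. The blind forecast that the transition state would be early does not hold: the transition state is central.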